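The question is which bonds have to be made and broken in `CC(=O)[C:1]#[N+:8][O-:7].CS[C:2](C)=[CH2:3]>>CS[C@:2]1(C)[C:1](C(C)=O)=[N:8][O:7][CH2:3]1`, and what the calculation finds for its barrier.

As drawn, from left to right, this step is a 1,3-dipolar cycloaddition of a nitrile oxide to an alkene.

The bonds to be made are C1-C2, from the nitrile oxide carbon to the sulfur-bearing alkene carbon, and O7-C3, from the oxygen to the methylene end of the alkene. No bond breaks: C1-N8, drawn triple in the nitrile oxide, is drawn double in the product, and C2-C3 drops to a single bond. The nitrile oxide `CC(=O)[C:1]#[N+:8][O-:7]` is a chain of C1, N8 and O7, with the formal positive charge on N8 and the formal negative charge on O7, and C1 carries an acetyl group through its ketone carbon. In the alkene `[CH2:3]=[C:2](C)SC`, C3 is the methylene end, and C2 carries a methyl group and a methylsulfanyl group. The product `CS[C@@:2]1(C)[CH2:3][O:7][N:8]=[C:1]1C(C)=O` is an uncharged five-membered ring of C1, N8, O7, C3 and C2. C2 is a stereocentre there, drawn as one configuration, with sulfur, the methyl group, C1 and C3 as its four neighbours.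

Every barrier is taken from the separated molecules; the barriers told here are electronic energies, all at B3LYP-D3(BJ)/def2-SVP; the geometries are those optimised in the gas phase, and a solvent model enters by single-point energies on them. This step has a barrier of 13.6 kcal/mol in the gas phase and one of 14.9 kcal/mol in a conductor-like polarizable continuum model of acetonitrile; that makes a shift of +1.3 kcal/mol. In the class as counted, 1,540 steps, the shift of the barrier has +1.6 kcal/mol as its median and +0.8 kcal/mol to +3.0 kcal/mol as the span of eight in ten; this step, itself counted, lies within that span. Where a further step of this class comes in, the barrier in the gas phase plus 1.6 kcal/mol serves as the estimate of the one in the conductor-like model of acetonitrile; the margin that goes with the estimate is 1.4 kcal/mol (so far does the span reach from its median); such a margin leaves the continuum model's own error aside; at 1.4 kcal/mol the margin is over half of the median's 1.6 kcal/mol: the rule says which way the barrier shifts rather than how far. Carried out on this step, the rule gives 13.6 kcal/mol plus 1.6 kcal/mol, that is 15.2 kcal/mol; computed in the conductor-like model of acetonitrile, the barrier is 14.9 kcal/mol, and that leaves 0.3 kcal/mol, inside the margin; with nothing added the gap would be 1.3 kcal/mol.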